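`[OH+]=C([CH:7]=[CH2:4])/[C:3](F)=[CH:9]/F`

Let us begin with what the drawing gives us. The middle of this cation is a carbonyl carbon whose oxygen carries a hydrogen and the formal positive charge. Two carbon chains hang from that carbon. On one side is a vinyl group: C7 is bonded to the carbonyl carbon, and C4 is its methylene end, with only hydrogens on it. On the other side C3 is bonded to the carbonyl carbon and bears a fluorine, and C3 is double-bonded to C9, which bears a second fluorine and one hydrogen. So one terminus, C9, carries a fluorine and has a fluorine on its neighbour, while the other terminus, C4, carries none.

Here is the step as drawn: `[OH+]=C([CH:7]=[CH2:4])/[C:3](F)=[CH:9]/F>>OC1=[C:3](F)[C@@H:9](F)[CH2:4][CH+:7]1`. The step drawn here, read from left to right, is a Nazarov cyclisation.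

Reading across the arrow, C4-C9 is the new bond. C4-C7 drops to a single bond, and C3-C9 drops to a single bond as well, while the bond between C3 and the former carbonyl carbon rises to a double bond. The product as drawn holds a five-membered ring. Its oxygen is now part of a neutral hydroxy group, and the formal positive charge stands on C7.

We want two conventions on the board. The bond orders are of Wiberg's kind, in the IAO basis. Barriers are counted from the minimum at the reactant end of the path; unless something else is named they are given in electronic energy, in the gas phase, at B3LYP-D3(BJ)/def2-SVP.

The path is what we walk next. The path runs in one stage. We start with the distance between C4 and C9: at 25% of the stretch of the path in which the bonds change the electronic energy at B3LYP-D3(BJ)/def2-SVP in the gas phase is 12.5 kcal/mol above the minimum at the reactant end of the path, with C4-C9 at 2.47 Å (bond order 0.15).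

Where does the transition state lie? The transition state comes at 54% of the stretch of the path in which the bonds change. Judged by how far the bond changes have come, the transition state is early.

How high does the saddle point stand? The computed climb comes out as a 17.1 kcal/mol barrier in electronic energy above the minimum at the reactant end of the path at B3LYP-D3(BJ)/def2-SVP in the gas phase. Beside it stands a 16.4 kcal/mol barrier in electronic energy above the minimum at the reactant end of the path at ωB97M-V/def2-TZVP//B3LYP-D3(BJ)/def2-SVP in the gas phase.

At which point of the path is the new bond between C4 and C9 at its midpoint? C4-C9 is half changed at 60% of the stretch of the path in which the bonds change.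

We return to C4 and C9 once more: at 97% of the stretch of the path in which the bonds change the electronic energy at B3LYP-D3(BJ)/def2-SVP in the gas phase is 2.6 kcal/mol above the minimum at the reactant end of the path, with C4-C9 at 1.59 Å (bond order 0.90). The point at 97% of that stretch is not the path's end: its energy stands 4.4 kcal/mol above the minimum at the product end of the path. The calculation gives a -1.8 kcal/mol reaction energy in electronic energy between the minima at the two ends of the path at B3LYP-D3(BJ)/def2-SVP in the gas phase.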